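How high is the barrier in `O=[N+]([O-])c1cc[c:2]([N+:8]#[C-:3])cc1>>O=[N+]([O-])c1cc[c:2]([C:3]#[N:8])cc1`, and what does its transition state look like?

The forecaster pictured a bridged arrangement at the top of the climb, with C2 of the ring reaching across to C3 while still holding N8. As drawn, from left to right, this step is a rearrangement of an isocyanide to a nitrile.

Before going on with that picture, read the drawing with me, because everything else starts there. On the left, C2 is a ring carbon bonded to N8, and N8 is joined to C3 by a triple bond, with a formal plus charge on N8 and a formal minus charge on C3. On the right, C2 is bonded to C3, and C3 is joined to N8 by a triple bond, with neither atom charged. A nitro group stands on the ring, para to C2. So C2-C3 forms and C2-N8 breaks.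

Take the height of the climb next. The forecaster reasoned that the barrier would come from C2 having to slide across a tight triple bond with poor orbital overlap. The forecaster judged that the para nitro group would pull electrons out of the ring. It reasoned that C2 would carry some partial positive character in the bridged arrangement, so an electron-poor ring should give the move no help. The forecaster concluded that the climb should be harder than with an unsubstituted ring.

Now the geometry. The forecaster pictured a transition state roughly symmetric about the triple bond. It reasoned that C2-N8 would be stretched past a normal single bond and that C2-C3 would be partly formed but still long. The forecaster argued that the short triple-bond fragment would keep the two distances similar, with C2-C3 the longer of the two. The forecaster therefore expected a central transition state.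

That leaves you three things to ask of the calculation: how high, how long, and how far along. Let us take them in that order.

The level is ωB97M-V/def2-TZVP//B3LYP-D3(BJ)/def2-SVP in the gas phase and the energies are given in free energy (harmonic, 1 atm), unless something else is named; a barrier is counted from the reactant at its lowest located minimum. The step as a whole carries a -18.6 kcal/mol reaction energy in free energy (harmonic, 1 atm) between the separate, relaxed molecules of the two sides at ωB97M-V/def2-TZVP//B3LYP-D3(BJ)/def2-SVP in the gas phase. To get across, the molecule has to clear a 35.7 kcal/mol barrier in free energy (harmonic, 1 atm) above the reactant at its lowest located minimum at ωB97M-V/def2-TZVP//B3LYP-D3(BJ)/def2-SVP in the gas phase. The blind forecast of 38.0 kcal/mol for the barrier in free energy (harmonic, 1 atm) above the reactant at its lowest located minimum at ωB97M-V/def2-TZVP//B3LYP-D3(BJ)/def2-SVP in the gas phase lies 2.3 kcal/mol over the calculated value.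

Now go to the top of the climb itself. The transition state has a single imaginary frequency of 402i cm-1. Along the path the bonds change in one stage.

There are two lengths to check, one for each bond that changes. Take the new bond to begin with. It settles at C2-C3 at 1.44 Å at the product end of the path. The optimised structure of the transition state has C2-C3 at 1.65 Å at the transition state. The forecast of 1.85 Å for C2-C3 is 0.20 Å longer than the calculated value.

Then the bond that breaks. It starts out as C2-N8 at 1.38 Å at the reactant end of the path. Along the path it reaches C2-N8 at 1.76 Å at the transition state. The forecast of 1.75 Å for C2-N8 is 0.01 Å shorter than the calculated value and counts as a hit. The guess that C2-C3 would be the longer of the two distances does not hold: at the transition state it is the shorter. In the motion across the top, of the stretching of the two forming and breaking bonds in the imaginary mode, C2-N8 makes up 75%.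

Lengths are one way to look at this, and the electrons are another, so let me give you the terms for that. By bond order is meant the Wiberg bond order in the IAO basis, by charge the IAO charge, at B3LYP-D3(BJ)/def2-SVP. Start with the two atoms of the triple bond. The nitrogen shows a charge of -0.11 e on N8 at the reactant end of the path and a charge of -0.17 e on N8 at the transition state. The terminal carbon shows a charge of -0.05 e on C3 at the reactant end of the path and a charge of -0.05 e on C3 at the transition state.

The last question is how far along the bonds are. The transition state has a C2-C3 bond order of 0.67 and a C2-N8 bond order of 0.47. Measured against the two ends of the path, C2-C3 has covered 60% of the way to its product bond order, and C2-N8 has covered 57% of the way to its product bond order. The two forming and breaking bonds have made 59% of their change in bond order on average. On the look of the transition state as a whole, the blind forecast that the transition state would be central holds: this is a central transition state.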